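The acetoxymethyl member: `CC(=O)OC[C:5]1=[CH:3][C@H:2](C)[S:9](=O)(=O)[CH2:4]1>>CC(=O)OC[C:5](/[CH:3]=[CH:2]/C)=[CH2:4].O=[S:9]=O`

The 1,3-dioxolan-2-yl member: `C[C@H:2]1[CH:3]=[C:5](C2OCCO2)[CH2:4][S:9]1(=O)=O>>C/[CH:2]=[CH:3]/[C:5](C1OCCO1)=[CH2:4].O=[S:9]=O`

The pair shown is made of two reactions of a single class: from left to right as drawn, a cheletropic loss of sulfur dioxide from a 3-sulfolene to a diene each time.

Same in both: the left-hand side is one molecule, a five-membered ring of S9, C2, C3, C5 and C4, with two oxygens on S9 and a methyl group on C2. The right-hand side is two molecules, an open-chain diene and sulfur dioxide. The bonds gone are C2-S9 and C4-S9, and S9 ends up bonded to its two oxygens alone. C2-C3 rises to a double bond, C5-C4 rises to a double bond, and C3-C5 drops to a single bond. The diene's chain runs from the methyl group through C2, C3 and C5 to a methylene end at C4, with the C2-C3 double bond drawn trans.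

The one change between the members is the group on C5. The acetoxymethyl member carries an acetoxymethyl group, bound through its methylene carbon. The 1,3-dioxolan-2-yl member carries a five-membered ring, bound through the carbon between its two oxygens. On both sides of each reaction, this group stands directly on C5, an atom whose bonds change. On the left, C5 is next to C4, which holds S9; on the right, C5 is joined to C3 and C4.

Neither the kind of energy nor the level changes: each number is an electronic reaction energy at B3LYP-D3(BJ)/def2-SVP; either member's reaction energy is a difference between the separate, relaxed molecules of the two sides: right-hand side less left-hand side; the four numbers rest on the structures optimised in the gas phase; lower means further towards the negative; at 1.0 kcal/mol or less apart, two reaction energies are too close to call.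

Taken in the gas phase, the reaction energy is 8.8 kcal/mol in the acetoxymethyl member's case and 10.5 kcal/mol in the 1,3-dioxolan-2-yl member's: the acetoxymethyl member is lower in reaction energy by 1.7 kcal/mol.

In a conductor-like polarizable continuum model of acetonitrile, 12.1 kcal/mol is computed as the reaction energy of the acetoxymethyl member, 13.2 kcal/mol as that of the 1,3-dioxolan-2-yl member: the acetoxymethyl member is lower in reaction energy by 1.1 kcal/mol.

Subtracting the acetoxymethyl member's reaction energy from the 1,3-dioxolan-2-yl member's gives the energy of a formal exchange: the 1,3-dioxolan-2-yl member's reaction forwards, the acetoxymethyl member's backwards.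

As the medium changes, the acetoxymethyl member's reaction energy shifts by +3.3 kcal/mol, the 1,3-dioxolan-2-yl member's by +2.7 kcal/mol; that takes the difference from +1.7 kcal/mol to +1.1 kcal/mol: a change of 0.6 kcal/mol.

From 285 reactions of this class 365 pairs were formed and counted: a reaction energy shifts by 3.2 kcal/mol in the median, a difference by 0.5 kcal/mol (sizes only); eight in ten differences change by 0.9 kcal/mol at most; 269 pairs can be ranked in the gas phase, and in the conductor-like model of acetonitrile the ranking is unchanged in 258, reversed in none and lost, as too close, in 11; that count includes this pair.

Looking ahead to the next pair of this class, the difference in the gas phase is kept as the estimate in the conductor-like model of acetonitrile, with 0.9 kcal/mol either way covering eight cases out of ten; of the 269 ranked pairs the ranking survives in 258; one reaction energy alone shifts by 3.2 kcal/mol in the median, at least double the 0.5 kcal/mol of a difference; the counts compare one setting with the other and give no verdict on the continuum model.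

For this pair the rule is off by 0.6 kcal/mol, a miss within the 0.9 kcal/mol that covers eight pairs in ten; and the acetoxymethyl member keeps the lower reaction energy from the gas phase to the conductor-like model of acetonitrile.

How often such an estimate holds was counted on some computed cases of the class; for further cases it may hold less often.

With the geometries unchanged, a better level, ωB97M-V/def2-TZVP, gives gas-phase reaction energies of +17.7 kcal/mol for the acetoxymethyl member and +18.8 kcal/mol for the 1,3-dioxolan-2-yl member.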